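In this case the forecaster could see the two reacting molecules, the bonds that change, the level of theory and the medium; no number of the calculation was open to it. The step as drawn is `C[N+:5](=[CH2:6])[N-:1]C(=O)C(F)(F)F.Fc1ccc([C:9]#[CH:7])cc1>>C[N:5]1[CH2:6][CH:7]=[C:9](c2ccc(F)cc2)[N:1]1C(=O)C(F)(F)F`. As drawn, from left to right, this step is a 1,3-dipolar cycloaddition of an azomethine imine to an alkyne. Partner A is `[CH2:6]=[N+:5](C)[N-:1]C(=O)C(F)(F)F`, which bears N1, N5 and C6, and partner B is `[CH:7]#[C:9]c1ccc(F)cc1`, which bears C7 and C9.

In partner A, N5 carries a methyl group, is double-bonded to the methylene carbon C6 and is single-bonded to N1. N5 carries the formal positive charge, and N1 carries the formal negative charge and the trifluoroacetyl group. In partner B, the terminal carbon C7 carries one hydrogen and is triple-bonded to C9, which carries the para-fluorophenyl group. Two bonds form, C6-C7 and N1-C9. C6-N5 drops to a single bond, and C7-C9 is drawn as a double bond in the product. The product as drawn holds a five-membered ring with the two nitrogens side by side.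

The forecaster reasoned that C6 was the electrophilic end of partner A and that N1 was its nucleophilic end. It reasoned that C7 was the more nucleophilic end of partner B and that C9 could stabilize positive character. The forecaster concluded that this polarity match should put C6-C7 ahead of N1-C9 at the transition state. It expected the unsubstituted methylene carbon to reach the alkyne easily. It expected N1 with its trifluoroacetyl group to approach C9 later and from further out. The forecaster guessed a distance for each forming bond on that reading, with C6-C7 the shorter of the two.

The forecaster reasoned that the trifluoroacetyl group would lower the orbitals of partner A and narrow the gap to the occupied orbital of the alkyne. It expected the loss of alkyne linearity and the rehybridization of two carbons to cost energy. It guessed a barrier above the complex of the two partners from this balance. The forecaster expected the step to be strongly exothermic, with two strong sigma bonds formed. It concluded that the transition state should be early, with both forming bonds still long relative to their final lengths.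

The optimised transition state has a C6-C7 distance of 2.08 Å at the transition state. The forecast of 2.15 Å for C6-C7 is 0.07 Å longer than the calculated value and counts as a hit. The other forming bond stands at an N1-C9 distance of 2.71 Å. The forecast of 2.50 Å for N1-C9 is 0.21 Å shorter than the calculated value. The closed ring has a C6-C7 distance of 1.51 Å at the product end of the path and an N1-C9 distance of 1.43 Å.

The next measure is the bonding itself. By bond order is meant the Wiberg bond order in the IAO basis, by charge the IAO charge, at B3LYP-D3(BJ)/def2-SVP. The forming bonds show a C6-C7 bond order of 0.38 at the transition state and an N1-C9 bond order of 0.12. Beside them stand a C6-N5 bond order of 1.41 and a C7-C9 bond order of 2.48, the two bonds already present in the partners. In terms of progress, C6-C7 has made 37% of its change in bond order, and N1-C9 has made 11% of its change in bond order. The two forming bonds have made 24% of their change in bond order on average. The blind forecast that the transition state would be early holds: the transition state is early. Along the path the bonds change in one stage. Along the path C6-C7 changes before N1-C9.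

Charge passes between the partners as well. Partner B has given up 0.09 e of charge at the transition state, and partner A has taken up 0.09 e of charge at the transition state.

The energy of the step comes next. Unless the sentence names something else, read every energy as electronic energy at ωB97M-V/def2-TZVP on geometries from B3LYP-D3(BJ)/def2-SVP in the gas phase and every barrier as measured from the complex of the two partners. The step as a whole has a reaction energy that comes to -49.4 kcal/mol in electronic energy between the minima at the two ends of the path at ωB97M-V/def2-TZVP//B3LYP-D3(BJ)/def2-SVP in the gas phase. The cost of reaching the transition state can be split by partner. The electronic distortion energy of partner B at B3LYP-D3(BJ)/def2-SVP in the gas phase, 7.7 kcal/mol, is smaller than that of partner A, 13.2 kcal/mol. The 13.2 kcal/mol of electronic energy to distort partner A, the 7.7 kcal/mol of electronic energy to distort partner B and the electronic interaction energy of -16.4 kcal/mol between them add up to the barrier of 4.5 kcal/mol in electronic energy above the separated molecules at B3LYP-D3(BJ)/def2-SVP in the gas phase. The step faces a barrier that comes to 16.1 kcal/mol in electronic energy above the complex of the two partners at ωB97M-V/def2-TZVP//B3LYP-D3(BJ)/def2-SVP in the gas phase. The blind forecast of 16.0 kcal/mol for the barrier in electronic energy above the complex of the two partners at ωB97M-V/def2-TZVP//B3LYP-D3(BJ)/def2-SVP in the gas phase lies 0.1 kcal/mol under the calculated value and counts as a hit.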